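The bonds to be made and broken are read off by their atom labels from `[Cl:5][C:1][Cl:3].[CH:6]#[CH:2]>>[Cl:5][C@@:1]1([Cl:3])[CH:6]=[CH:2]1`. The step drawn here, read from left to right, is an addition of a singlet carbene to an alkyne (a cyclopropene forms). On the left stands dichlorocarbene, `[Cl:5][C:1][Cl:3]`, in which a divalent carbon, C1, is bonded to Cl5 and Cl3 and carries no hydrogen. Its partner is ethyne, `[CH:6]#[CH:2]`, in which C6 and C2 are joined by a triple bond and each bears one hydrogen atom. On the right stands a single molecule, the dichlorocyclopropene `[Cl:5][C:1]1([Cl:3])[CH:6]=[CH:2]1`. Two bonds form, C1-C6 and C1-C2, both at the carbene carbon, and no bond is broken as drawn. These new bonds close a three-membered ring of C1, C6 and C2. Within that ring, C6-C2 is a double bond, and C1 has four single bonds. Both levels are run on one set of geometries, from B3LYP-D3(BJ)/def2-SVP; a reaction energy is the difference between the separate, relaxed molecules of the two sides; all energies are electronic energies in the gas phase. At M06-2X/def2-TZVP this step's reaction energy is -68.3 kcal/mol; at ωB97M-V/def2-TZVP it is -64.9 kcal/mol; that is a shift of +3.4 kcal/mol. Among the 239 steps counted for this class, the shift has a median of +2.7 kcal/mol, eight of ten from +1.9 kcal/mol to +3.4 kcal/mol; this step is among those counted and lies at the upper end of that span. Given a further step of the class, the estimate of the reaction energy at ωB97M-V/def2-TZVP is the value at M06-2X/def2-TZVP plus 2.7 kcal/mol, give or take 0.8 kcal/mol, as far as that span reaches from the median; what the margin covers is the shift's spread among the counted steps, not the error of either level. This step by the rule: -68.3 kcal/mol plus 2.7 kcal/mol comes to -65.6 kcal/mol; the calculation at ωB97M-V/def2-TZVP has -64.9 kcal/mol; the difference, 0.7 kcal/mol, is inside the margin.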